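Which bonds does the step `COc1cccc([C:4]#[CH:6])c1.C1CO[BH:3]O1>>COc1cccc(/[CH:4]=[CH:6]/[B:3]2OCCO2)c1` make and break, and what stands at the reacting atoms on each side?

C6-B3 and C4-H3 have to be made, and B3-H3 has to be broken. The step drawn here, read from left to right, is a hydroboration of an alkyne by a free monomeric borane, boron and hydrogen adding to one side over four centres.

On the left stand two molecules. The alkyne `[CH:6]#[C:4]c1cccc(OC)c1` is a benzene ring with two substituents in a meta relation: a methoxy group, whose oxygen is bonded to a ring carbon and to a methyl group, and an ethynyl group. Within the ethynyl group, C4 is bonded to the ring and carries no hydrogen, while C6 is the end carbon and carries one hydrogen; C6-C4 is a triple bond. The borane `[BH:3]1OCCO1` is a five-membered ring of B3, two oxygens and two methylene carbons, with each oxygen bonded to B3 and to one methylene carbon, and the two methylene carbons bonded to each other. B3 carries H3 as its third substituent. On the right stands one molecule, `COc1cccc(/[CH:4]=[CH:6]/[B:3]2OCCO2)c1`, an alkene with C6-C4 drawn as a double bond. C4 carries the methoxy-substituted benzene ring and the former H3. C6 carries its own hydrogen and B3, whose other two bonds go to the oxygens of the five-membered ring. The drawing places the benzene ring and B3 on opposite sides of that double bond, with H3 and B3 on one side.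

The comparison is of electronic energies in the gas phase; by reaction energy is meant the difference between the separate, relaxed molecules of the two sides; both levels are run on one set of geometries, from B3LYP-D3(BJ)/def2-SVP. This step's reaction energy reads -54.2 kcal/mol at B3LYP-D3(BJ)/def2-SVP and -50.2 kcal/mol at ωB97M-V/def2-TZVP, a shift of +4.0 kcal/mol. Over 155 counted steps of this class, the median shift is +3.7 kcal/mol, with eight of ten between +2.9 kcal/mol and +4.3 kcal/mol; this step, one of those counted, lies inside that span. For a further step of this class, the reaction energy at ωB97M-V/def2-TZVP is estimated as the one at B3LYP-D3(BJ)/def2-SVP plus 3.7 kcal/mol; 0.8 kcal/mol is the margin (how far that span reaches from its median); the margin tells how well the one level can stand in for the other in this class, not how accurate either is. This step by the rule: -54.2 kcal/mol plus 3.7 kcal/mol comes to -50.5 kcal/mol, where ωB97M-V/def2-TZVP gives -50.2 kcal/mol, 0.3 kcal/mol away, inside the margin; the rule aside, 4.0 kcal/mol separates the value at B3LYP-D3(BJ)/def2-SVP from the value at ωB97M-V/def2-TZVP.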